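How far along its path does the saddle point of this step lie, `[CH:6]#[N+:4][CH2-:8].C[C:2]#[C:9]c1ccc(C#N)cc1>>C[C:2]1=[C:9](c2ccc(C#N)cc2)[CH:6]=[N:4][CH2:8]1`, and how does that compare with other steps of its kind?

Let us start with the bonds. Two have to be made, C6-C9 and C8-C2, and none is drawn as breaking outright. Two bonds between the reacting atoms stay in place and change as drawn: C9-C2 and C6-N4 are each a triple bond on the left of the arrow and a double bond on the right.

Now look at each molecule in turn. One partner is `[CH:6]#[N+:4][CH2-:8]`, a chain of three heavy atoms. Its C6 carries one hydrogen and is triply bonded to N4. N4 has a formal positive charge and a single bond to C8. C8 carries two hydrogens and a formal negative charge.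

The other partner is the alkyne `C[C:2]#[C:9]c1ccc(C#N)cc1`. Its C2 carries a methyl group, and its C9 carries a benzene ring. That benzene ring has a cyano group at the para position, and this group looks the same on both sides of the arrow.

The product is `C[C:2]1=[C:9](c2ccc(C#N)cc2)[CH:6]=[N:4][CH2:8]1`, with a five-membered ring that contains one nitrogen, and it is drawn with no formal charges.

As drawn, from left to right, this step is a 1,3-dipolar cycloaddition of a nitrile ylide to an alkyne.

Let us go through the step atom by atom. The two ends of the three-atom chain, C6 and C8, each meet one carbon of the alkyne. C6, with its single hydrogen, bonds to C9, the carbon with the aryl group. C8, with its two hydrogens, bonds to C2, the carbon with the methyl group.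

Walk round the ring as drawn in the product. C8 is now a methylene group between N4 and C2. C2 still has its methyl group and is double-bonded to C9. C9 still has its aryl group and is singly bonded to C6. C6 still has its hydrogen and is double-bonded to N4, where the triple bond stood in the partner. The methyl group and the aryl group therefore sit on neighbouring ring carbons, joined by the ring's carbon-carbon double bond, and the ring's carbon-nitrogen double bond lies next to the aryl-bearing carbon.

How far a bond has come means the share that it has made of its change in Wiberg bond order between the path's two ends; energies are electronic, at B3LYP-D3(BJ)/def2-SVP, in the gas phase, counted from the complex of the two partners.

13.7 kcal/mol is the barrier, -83.6 kcal/mol the reaction energy.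

At the saddle point C6-C9 measures 2.52 Å (bond order 0.17) and C8-C2 measures 2.36 Å (bond order 0.24).

The 207 steps of its class, computed alike, have a median of 19% for how far the two forming bonds have come at the saddle point, and eight of ten lie between 16% and 20%; here it is 20% on the mean: this step lies at the upper edge of that span, within a point of its end.

Up to a reaction energy of -86.8 kcal/mol, their median, these steps make up the more downhill half, with saddle points at a median of 18%; the other half at 19%: within a point of each other: in this class the two halves do not part; this step is of the less downhill half.

From class to class: of the 167 classes computed alike, the third whose median reaction energies are the most downhill (-107.9 kcal/mol to -35.0 kcal/mol) has its classes' saddle points at a median of 26%, the middle third 39%, the third at the uphill end (-7.8 kcal/mol to +38.4 kcal/mol) 51%; this step's class, at -86.8 kcal/mol, is of the first third; for related steps textbooks know this direction, the more downhill the earlier the saddle point, as the Hammond postulate.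

In this step's class the bonds have come within 3 points of the class's median in eight of ten or more of the steps: so much to allow for on a next step of the class.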